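Two bonds are at stake in `C[Si:2](C)(C)[C:6](c1cccc(C#N)c1)=[O:7]>>C[Si:2](C)(C)[O:7][C:6]c1cccc(C#N)c1`: Si2-O7 has to be made and Si2-C6 has to be broken. As drawn, from left to right, this step is a 1,2-shift of silicon from carbon to oxygen in an acylsilane. The reactant is a neutral molecule built around the carbonyl carbon C6. Three partners are bonded to C6: the oxygen O7 through a double bond, the silicon Si2 through a single bond, and a benzene ring through a single bond to one of its six carbons. Si2 also carries three methyl groups, so the silicon and its methyl groups make up a trimethylsilyl group. The benzene ring has one further substituent, a cyano group, and it stands meta to the ring carbon that is joined to C6. The three reacting atoms are therefore Si2, C6 and O7, and each of them is directly bonded to the other two or comes to be so in the course of the change. The three methyl groups stay on Si2 as drawn, the ring stays on C6, and the cyano group stays on the ring with its carbon-nitrogen triple bond intact. Both sides hold the same atoms, so the two molecules are isomers, and both are drawn with zero formal charge. In the same step C6-O7 drops to a single bond. The product, `C[Si:2](C)(C)[O:7][C:6]c1cccc(C#N)c1`, has a new silicon-oxygen bond: O7 now bears Si2 and C6, Si2 bears O7 and its three methyl groups, and C6 now bears two neighbours, O7 and the ring carbon, and stands as a carbene carbon. Both barriers are electronic energies in the gas phase, counted from the reactant at its lowest located minimum, on geometries from B3LYP-D3(BJ)/def2-SVP. This step's barrier reads 36.2 kcal/mol at B3LYP-D3(BJ)/def2-SVP and 33.0 kcal/mol at B3LYP-D3(BJ)/def2-TZVP, a move by -3.2 kcal/mol. Its class, 41 steps computed alike, has a median of -3.6 kcal/mol for that change, with eight of ten from -3.9 kcal/mol to -3.2 kcal/mol: this step lies at the upper edge of that span. In eight of ten or more of these steps the class's median, added to the barrier at B3LYP-D3(BJ)/def2-SVP, gave the barrier at B3LYP-D3(BJ)/def2-TZVP to within 0.4 kcal/mol: on a next step of the class computed alike allow for that much. For this step too the sum came within the allowance: 32.6 kcal/mol, 0.4 kcal/mol from its barrier at B3LYP-D3(BJ)/def2-TZVP; with nothing added the two barriers lie 3.2 kcal/mol apart; this step is itself among the 41 steps counted.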